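`CO[C@:7]12[CH:8]=[CH:2][C@H:9]([O:6][C:11]1=O)[CH:5]=[C:3]2c1cccs1>>CO[c:7]1[cH:8][cH:2][cH:9][cH:5][c:3]1-c1cccs1.O=[C:11]=[O:6]`

`CO[C@:7]12[CH:8]=[CH:2][C@H:9]([O:6][C:11]1=O)[CH:5]=[C:3]2C(F)(F)F>>CO[c:7]1[cH:8][cH:2][cH:9][cH:5][c:3]1C(F)(F)F.O=[C:11]=[O:6]`

Taken from left to right as drawn, the one reaction is a retro-Diels-Alder loss of carbon dioxide from the bicyclic adduct of a 2-pyrone and an alkyne and so is the other.

The 2-thienyl member and the trifluoromethyl member start from one frame: a six-membered carbon ring of C7, C8, C2, C9, C5 and C3, bridged between C7 and C9 by a two-atom link, the carbonyl carbon C11 and the oxygen O6. C7 carries a methoxy group, and C8-C2 and C3-C5 are the ring's two double bonds. On the right-hand side of each reaction stand two molecules: a benzene ring made of those six carbons, and carbon dioxide, made of C11, O6 and the carbonyl oxygen. Two bonds are gone: C7-C11 and C9-O6. The right-hand side has no bond between atoms that were unbonded on the left. O6-C11 rises to a double bond. C7-C8, C7-C3, C2-C9 and C9-C5 gain double-bond character, and all six ring bonds are now bonds of a benzene ring.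

The one thing changed from member to member is the group on C3: a 2-thienyl group in the 2-thienyl member, a trifluoromethyl group in the trifluoromethyl member. On the left-hand side it sits on C3, an end of the double bond C3-C5, next to C7, which loses C11, and two bonds from C9, which loses O6. On the right-hand side it sits on the benzene ring, on the carbon next to the one with the methoxy group.

Right-hand side less left-hand side, taken between the separate, relaxed molecules of the two sides: that is either member's reaction energy; in the solvent model no structure is relaxed again: reactants and products stand as optimised in the gas phase; the four reaction energies are electronic energies, computed at B3LYP-D3(BJ)/def2-SVP; which member has the lower, that is the more negative, reaction energy is said only for differences above 1.0 kcal/mol.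

In the gas phase the 2-thienyl member shows a reaction energy of -51.6 kcal/mol, the trifluoromethyl member one of -55.0 kcal/mol: the trifluoromethyl member is lower in reaction energy by 3.4 kcal/mol.

For the reaction energy in a conductor-like polarizable continuum model of acetonitrile the calculation returns -50.8 kcal/mol for the 2-thienyl member and -52.8 kcal/mol for the trifluoromethyl member, so that the trifluoromethyl member lies 2.0 kcal/mol lower.

Run the trifluoromethyl member's reaction forwards and the 2-thienyl member's backwards, on paper: the energy of that exchange is the trifluoromethyl member's reaction energy less the 2-thienyl member's.

The shifts from the gas phase to the conductor-like model of acetonitrile are +0.8 kcal/mol (the 2-thienyl member) and +2.2 kcal/mol (the trifluoromethyl member); the difference between the two changes by 1.4 kcal/mol, from -3.4 kcal/mol to -2.0 kcal/mol.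

For this class the count runs over 326 pairs, which draw on 245 reactions: by size, reaction energies shift by 3.1 kcal/mol in the median and differences change by 0.3 kcal/mol; eight in ten differences change by no more than 0.5 kcal/mol; a lower member can be named in the gas phase in 247 pairs: in the conductor-like model of acetonitrile the same member is lower in 234, the other in none, and the call is too close in 13; this pair is part of that count.

For one more pair from the class, take the difference as it stands in the gas phase and use that value in the conductor-like model of acetonitrile: eight pairs out of ten stay within 0.5 kcal/mol; the ranking is kept in 234 of 247 ranked pairs; the 0.3 kcal/mol of a difference compares with 3.1 kcal/mol for a reaction energy on its own: at least double; the counts compare one setting with the other and give no verdict on the continuum model.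

This pair's own difference changes by 1.4 kcal/mol between the two settings, outside the rule's 0.5 kcal/mol; the trifluoromethyl member stays the lower member, in the gas phase and in the conductor-like model of acetonitrile.

How often such an estimate holds was counted on some computed cases of the class; for further cases it may hold less often.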